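A: Start from the reactant, `C[C@H:4]1C[N:8]([CH3:5])[C:9]1=O`. It is a four-membered ring holding N8, the carbonyl carbon C9 and C4. C4 carries a methyl group and the hydrogen H4. N8 carries the methyl carbon C5, and H5 is one of the hydrogens on C5.
B: And the products?
A: `[CH2:5]=[N+:8]1C[C:4](C)=[C:9]1[O-]` and `[H][H]`. C4-H4 breaks, C5-H5 breaks, and H4-H5 forms, so the two hydrogens leave as one molecule.
B: What is left in the ring?
A: As drawn, N8-C5 rises to a double bond with a positive formal charge on N8. C4-C9 rises to a double bond, the bond from C9 to its oxygen drops to a single bond, and that oxygen takes the negative formal charge. The four-membered ring stays closed.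
B: H5 and H4 sit on carbons that are separated by N8 and C9. How do they meet?
A: At the saddle point the reacting atoms form a ring of six atoms: H4, C4, C9, N8, C5 and H5.
B: Then the open questions. How high is the barrier at the level of the geometries? What do the other levels give on those geometries? Which way does each shift go?
A: The convention comes ahead of any energy: barriers are counted from the minimum at the reactant end of the path; unless something else is named they are given in electronic energy, in the gas phase, at B3LYP-D3(BJ)/def2-SVP.
B: Now the barriers.
A: The calculation gives this: on the geometries optimised at B3LYP-D3(BJ)/def2-SVP, the saddle point's and those of the minima on both sides, the barrier in electronic energy above the minimum at the reactant end of the path in the gas phase comes to 87.9 kcal/mol at B3LYP/def2-SVP, 90.4 kcal/mol at ωB97M-V/def2-TZVP and 85.3 kcal/mol at B3LYP-D3(BJ)/def2-SVP.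
B: And the reaction energies, in the same order of levels?
A: Without the dispersion term the calculation gives a reaction energy of 67.3 kcal/mol in electronic energy between the minima at the two ends of the path at B3LYP/def2-SVP//B3LYP-D3(BJ)/def2-SVP in the gas phase. With it comes a reaction energy of 67.4 kcal/mol in electronic energy between the minima at the two ends of the path at B3LYP-D3(BJ)/def2-SVP in the gas phase. The third functional gives a reaction energy of 70.4 kcal/mol in electronic energy between the minima at the two ends of the path at ωB97M-V/def2-TZVP//B3LYP-D3(BJ)/def2-SVP in the gas phase.
B: What does the dispersion term do to the barrier?
A: According to the calculation, at B3LYP-D3(BJ)/def2-SVP, in electronic energy, the D3(BJ) dispersion term lowers the barrier, counted from the minimum at the reactant end of the path, by 2.6 kcal/mol.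
B: And the change of functional and basis set?
A: According to the calculation, going from B3LYP-D3(BJ)/def2-SVP to ωB97M-V/def2-TZVP//B3LYP-D3(BJ)/def2-SVP, in electronic energy in the gas phase, raises the barrier, counted from the minimum at the reactant end of the path, by 5.1 kcal/mol.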